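Looking at `[CH:7]#[N+:4][NH-:1].O=C1N(C2CC2)C(=O)[CH:6]=[CH:9]1>>O=C1N(C2CC2)C(=O)[C@H:6]2[NH:1][N:4]=[CH:7][C@@H:9]12`, which bonds have to be made and broken here?

Two bonds have to be made, C7-C9 and N1-C6, and no bond is gone outright. As drawn, from left to right, this step is a 1,3-dipolar cycloaddition of a nitrile imine to an alkene. The nitrile imine `[CH:7]#[N+:4][NH-:1]` is a chain of three heavy atoms: C7 carries one hydrogen and a triple bond to N4, N4 carries the formal positive charge, and N1 carries one hydrogen and the formal negative charge. The alkene `O=C1[CH:9]=[CH:6]C(=O)N1C1CC1` is a maleimide, a ring of five atoms in which C6 and C9 are joined by the double bond. Each of these two carbons carries one hydrogen and is bonded to a carbonyl carbon, and both carbonyl carbons are bonded to the ring nitrogen, which bears a cyclopropyl group. The product `O=C1[C@H:6]2[NH:1][N:4]=[CH:7][C@H:9]2C(=O)N1C1CC1` is a fused bicycle. Its new ring has five atoms, N1, N4, C7, C9 and C6, and shares C9-C6 with the imide ring. C9-C6 drops to a single bond, and C7-N4 drops to a double bond. N4 and N1 carry no formal charge in the product, and C6 and C9 are stereocentres there.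

The geometries come from B3LYP-D3(BJ)/def2-SVP and stay the same at both levels; reaction energies are differences between the separate, relaxed molecules of the two sides; all energies are electronic energies in the gas phase. At B3LYP-D3(BJ)/def2-SVP this step's reaction energy is -65.9 kcal/mol; at B3LYP-D3(BJ)/def2-TZVP it is -59.8 kcal/mol; that is a shift of +6.1 kcal/mol. In this class, with 323 steps counted, the same change of level shifts the reaction energy by +6.8 kcal/mol in the median, by +5.8 kcal/mol to +9.1 kcal/mol in eight of ten; this step is among those counted and lies inside that span. On a further step of the class, the estimate of the reaction energy at B3LYP-D3(BJ)/def2-TZVP is the value at B3LYP-D3(BJ)/def2-SVP plus 6.8 kcal/mol, usually to within 2.3 kcal/mol, that span's farthest reach from its median; what the margin covers is the shift's spread among the counted steps, not the error of either level. For this step the rule yields -65.9 kcal/mol plus 6.8 kcal/mol, that is -59.1 kcal/mol, where B3LYP-D3(BJ)/def2-TZVP gives -59.8 kcal/mol; the difference, 0.7 kcal/mol, is inside the margin.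

How often such an estimate holds was counted on some computed cases of the class; for further cases it may hold less often.

This step's reaction energy is better taken from ωB97M-V/def2-TZVP, which on the same geometries gives -70.9 kcal/mol.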